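Look first at the two molecules as drawn, `C[CH:1]=[N+:6]=[N-:7]` and `C[C:3]#[C:9]c1ccoc1`. What sits on the reacting atoms? In the diazo molecule, C1 carries a methyl group and one hydrogen and is bonded to N6, and N6 is bonded to the terminal nitrogen, N7. In the alkyne, the triple bond joins C3 and C9. C3 carries a methyl group, and C9 carries a furan ring. So the two ends of the alkyne differ: a methyl group at one, a ring at the other.

What must happen? C1 and N7 each have to bond to one alkyne carbon. You can do that in two ways, and each way closes a five-membered ring.

Here is path 1: `C[CH:1]=[N+:6]=[N-:7].C[C:3]#[C:9]c1ccoc1>>C[C@@H:1]1[N:6]=[N:7][C:9](c2ccoc2)=[C:3]1C`. C1-C3 forms, N7-C9 forms, and you arrive at `CC1=C(c2ccoc2)N=N[C@H]1C`, where the furan ring stands on the ring carbon bonded to nitrogen. Here is path 2: `C[CH:1]=[N+:6]=[N-:7].C[C:3]#[C:9]c1ccoc1>>C[C@@H:1]1[N:6]=[N:7][C:3](C)=[C:9]1c1ccoc1`. C1-C9 forms, N7-C3 forms, and you arrive at `C[C:3]1=[C:9](c2ccoc2)[C@H:1](C)[N:6]=[N:7]1`, where the methyl group of the alkyne stands on the ring carbon bonded to nitrogen and the furan ring stands on the carbon bonded to C1. On both paths C1-N6 drops to a single bond, and the triple bond between C3 and C9 ends as a double bond. Both products keep C1 as a ring carbon with its methyl group and its hydrogen, and they differ in which alkyne carbon is bonded to it.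

Now, which orientation would you pick from the structures alone? The forecaster reasoned that C1 would act as the nucleophilic end of the diazo molecule. It reasoned that the furan ring would lower the empty orbital of the alkyne and would give that orbital its larger lobe on C3. It reasoned that C1 should therefore bond to C3 while N7 should close onto C9. The forecaster argued that the methyl group on C1 would run into the furan ring on path 2. The forecaster expected that path 1 would have the lower barrier and that a gap would separate it from path 2.

The setting, unless another is named: electronic energy, ωB97M-V/def2-TZVP//B3LYP-D3(BJ)/def2-SVP, the gas phase, with a barrier measured from the separated molecules. The blind forecast that path 1 would have the lower barrier does not hold: the barrier in electronic energy above the separated molecules at ωB97M-V/def2-TZVP//B3LYP-D3(BJ)/def2-SVP in the gas phase on path 2, 15.9 kcal/mol, is lower than that on path 1, 17.2 kcal/mol. On the size of the gap, the blind forecast of 2.0 kcal/mol for the gap by which path 1 would lie below the other, both barriers taken in electronic energy above the separated molecules at ωB97M-V/def2-TZVP//B3LYP-D3(BJ)/def2-SVP in the gas phase, came out 3.3 kcal/mol too large. In the calculation, the barrier in electronic energy above the separated molecules at ωB97M-V/def2-TZVP//B3LYP-D3(BJ)/def2-SVP in the gas phase of path 1 lies 1.3 kcal/mol above that of path 2, and path 2 is favoured over path 1, of the paths computed.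

Before you look inside the transition states, a word on the measures: the bond orders are of Wiberg's kind, in the IAO basis and the charges are IAO charges, at B3LYP-D3(BJ)/def2-SVP. At each transition state the reacting atoms form a ring of five atoms. How far has each path come? The transition state is early in both paths. Now compare the two paths on their forming bonds. The two paths are about the same in the mean share of their change in bond order that the two forming bonds have made, the charge on C1 and the charge on N7, all at the transition state.

What differs between them, then? You can look in two places. One is the balance of the two forming bonds, where the synchronicity at the transition state of path 1, 0.85, is smaller than that at the transition state of path 2, 0.91. The other is the pair of alkyne carbons. Path 1 shows -0.07 e on C3 at the transition state of path 1 and -0.10 e on C9. Path 2 shows -0.10 e on C9 at the transition state of path 2 and -0.05 e on C3.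

And the far end of the two paths, the products? The reaction energy in electronic energy between the separate, relaxed molecules of the two sides at ωB97M-V/def2-TZVP//B3LYP-D3(BJ)/def2-SVP in the gas phase on path 2, -58.8 kcal/mol, and that on path 1, -58.2 kcal/mol, are about the same. What about the level used for the geometries? The barrier in electronic energy above the separated molecules at B3LYP-D3(BJ)/def2-SVP in the gas phase on path 2, 13.3 kcal/mol, and that on path 1, 14.1 kcal/mol, are about the same.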